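On seeing the two structures, the forecaster thought of a dipole adding across a triple bond to close a ring in one go. We can draw that on the board ourselves. Partner A is `CC[C:2](C)=[N+:4]=[N-:5]`, which bears C2, N4 and N5, and partner B is `[CH:7]#[C:6]OCC`, which bears C6 and C7. The labelled reaction is `CC[C:2](C)=[N+:4]=[N-:5].CCO[C:6]#[CH:7]>>CCO[C:6]1=[CH:7][C@@:2](C)(CC)[N:4]=[N:5]1`. Reading it off the drawing, C2 carries a methyl and an ethyl group, C6 carries the ethoxy group, and C7 is the terminal carbon with its hydrogen. C2-C7 forms, N5-C6 forms, and the product `CCOC1=C[C@@](C)(CC)N=N1` is a five-membered ring.

Now the forecaster's line of thought, before we look at anything computed. The forecaster reasoned that the carbon end of the dipole should be the richer in electrons and the outer nitrogen the poorer. The forecaster pictured the ether oxygen pushing density toward the terminal carbon of the alkyne. To the forecaster both reactants looked rich in electrons, so it expected a poorly paired combination and a barrier that would not be very low. The forecaster also argued that the dipole should be reactive and the terminal carbon easy to reach, so the barrier was expected to stay in a middling range.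

On the two forming bonds, the forecaster judged the electronic pairing to be ambiguous. It reasoned that easy access to the terminal carbon and the greater bonding ability of carbon over nitrogen should decide. The carbon-carbon contact was therefore expected to be the shorter of the two at the saddle point, and the nitrogen-carbon contact the longer. As to the look of the saddle point, the forecaster assumed that the triple bond would be only partly bent at moderate separations, so it expected a central transition state.

Let us go to the geometry. At the saddle point the reacting atoms form a ring of five atoms, and the optimised structure has C2-C7 at 2.25 Å at the transition state. The forecast of 2.25 Å for C2-C7 came out exactly right, which counts as a hit. The other contact we find as N5-C6 at 2.49 Å. For this second distance, the forecast of 2.55 Å for N5-C6 came out 0.06 Å too long, which counts as a hit. For scale, we note C2-C7 at 1.50 Å at the product end of the path and N5-C6 at 1.43 Å.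

The motion across the saddle point is carried by a single imaginary frequency of 447i cm-1. Within that mode, C2-C7 makes up 61% of the stretching of the two forming bonds in the imaginary mode, and N5-C6 makes up 39% of the stretching of the two forming bonds in the imaginary mode.

Next we ask what the climb costs, and we need a convention: barriers are counted from the separated molecules; unless something else is named they are given in electronic energy with zero-point energy, in the gas phase, at M06-2X/def2-TZVP//B3LYP-D3(BJ)/def2-SVP. The calculation gives a 14.5 kcal/mol barrier in electronic energy with zero-point energy above the separated molecules at M06-2X/def2-TZVP//B3LYP-D3(BJ)/def2-SVP in the gas phase. Set against that number, the blind forecast of 16.0 kcal/mol for the barrier in electronic energy with zero-point energy above the separated molecules at M06-2X/def2-TZVP//B3LYP-D3(BJ)/def2-SVP in the gas phase came out 1.5 kcal/mol too high, which counts as a hit. On the far side of the saddle point we write down a reaction energy of -58.6 kcal/mol in electronic energy with zero-point energy between the separate, relaxed molecules of the two sides at M06-2X/def2-TZVP//B3LYP-D3(BJ)/def2-SVP in the gas phase.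

What remains is how far the bonding has come at the saddle point. A word on terms: by bond order is meant the Wiberg bond order in the IAO basis, by charge the IAO charge, at B3LYP-D3(BJ)/def2-SVP. For the two forming bonds, the bond order of C2-C7 at the transition state, 0.27, is larger than that of N5-C6, 0.19. Around the rest of the ring we read a C2-N4 bond order of 1.31 at the transition state, a C7-C6 bond order of 2.47 and an N4-N5 bond order of 2.25. Expressed as progress, C2-C7 stands at 26% of its change in bond order, and N5-C6 stands at 18% of its change in bond order. On average the two forming bonds stand at 22% of their change in bond order. As for where the saddle point sits along the path, the blind forecast that the transition state would be central does not hold: the saddle point is early.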